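`C[C:1]#[N+:4][CH2-:6].CS[C:5](C)=[CH2:3]`

Exam question: what does the group on C5 do to the barrier of this ring closure, and what differs at the transition state?

Start from the two drawn reactions. The methylthio member is `C[C:1]#[N+:4][CH2-:6].CS[C:5](C)=[CH2:3]>>CS[C@:5]1(C)[C:1](C)=[N:4][CH2:6][CH2:3]1`. The acetyl member is `C[C:1]#[N+:4][CH2-:6].CC(=O)[C:5](C)=[CH2:3]>>CC(=O)[C@@:5]1(C)[C:1](C)=[N:4][CH2:6][CH2:3]1`. In both, one molecule, `[CH2-:6][N+:4]#[C:1]C`, carries a formal positive charge on N4 and a formal negative charge on C6. The other molecule carries a double bond between C5 and C3, with a methyl group on C5. Two bonds form, C1-C5 and C6-C3, while C5-C3 drops to a single bond and C1-N4 drops from a triple to a double bond. The two reactions differ in one group, the second substituent on C5: methylthio in one, acetyl in the other. That group sits directly on an atom that gains a bond, and the group itself stays intact in both drawings. C3, which gains the other new bond, stands next to that atom.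

Three things are open. What barrier does each member have? Does the group touch the bond at its own carbon, the bond at C3, or both? And where does each step end?

For the energies, energies are given in electronic energy at ωB97M-V/def2-TZVP//B3LYP-D3(BJ)/def2-SVP in the gas phase, unless something else is named, and a barrier is counted from the separated molecules. Going from the acetyl member to the methylthio member raises the barrier in electronic energy above the separated molecules at ωB97M-V/def2-TZVP//B3LYP-D3(BJ)/def2-SVP in the gas phase by 5.7 kcal/mol, from 0.0 kcal/mol to 5.7 kcal/mol. For comparison, the barrier in electronic energy above the separated molecules at B3LYP-D3(BJ)/def2-SVP in the gas phase for the methylthio member, 2.5 kcal/mol, is higher than that for the acetyl member, -3.6 kcal/mol.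

Now the transition states, where the bond orders are of Wiberg's kind, in the IAO basis, at B3LYP-D3(BJ)/def2-SVP. In the calculation, the transition state is early in both members. The varied group stands on C5. The bond to ask about next is C1-C5. The optimised structures have it this way: C1-C5 at the transition state of the acetyl member, 2.53 Å, is longer than that bond at the transition state of the methylthio member, 2.43 Å, and the share of its change in bond order that C1-C5 has made at the transition state of the acetyl member, 14%, is smaller than that at the transition state of the methylthio member, 21%.

What of C6-C3, the new bond at the other end of the double bond? The two members are about the same in the C6-C3 distance and the share of its change in bond order that C6-C3 has made, all at the transition state.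

Within each member, the two new bonds can also be set against one another: C1-C5 at the transition state of the acetyl member, 2.53 Å, is longer than C6-C3, 2.48 Å, while C1-C5 at the transition state of the methylthio member, 2.43 Å, is shorter than C6-C3, 2.49 Å. As for progress within the methylthio member, at the transition state of the methylthio member, C6-C3 and C1-C5 are about equally far along.

Both steps end in the ring drawn above. Of their end points, the reaction energy in electronic energy between the separate, relaxed molecules of the two sides at ωB97M-V/def2-TZVP//B3LYP-D3(BJ)/def2-SVP in the gas phase for the acetyl member, -75.5 kcal/mol, is higher than that for the methylthio member, -78.6 kcal/mol.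

Does the barrier go along with the C1-C5 distance at the transition state?

In this pair the lower barrier in electronic energy above the separated molecules at ωB97M-V/def2-TZVP//B3LYP-D3(BJ)/def2-SVP in the gas phase goes with the longer C1-C5 distance at the transition state.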